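`CC(=O)OC[C:3]1=[C:6](C(F)(F)F)[CH2:8][N:7]=[N:4][CH2:2]1>>CC(=O)OC[C:3]([C:6](C(F)(F)F)=[CH2:8])=[CH2:2].[N:7]#[N:4]`

`CC(C)[C:3]1=[C:6](C(F)(F)F)[CH2:8][N:7]=[N:4][CH2:2]1>>CC(C)[C:3]([C:6](C(F)(F)F)=[CH2:8])=[CH2:2].[N:7]#[N:4]`

Taken from left to right as drawn, the one reaction is a retro-Diels-Alder loss of dinitrogen from a 3,6-dihydropyridazine to a diene and so is the other.

The acetoxymethyl member and the isopropyl member differ in one group, the group on C3: acetoxymethyl in the one, isopropyl in the other. The left-hand side of each reaction is one molecule with a six-membered ring. The ring atoms in sequence are C2, C3, C6, C8, N7 and N4, with double bonds between C3 and C6 and between N4 and N7. The right-hand side of each reaction holds two molecules: dinitrogen, made up of N7 and N4, and an open-chain diene with the carbon sequence C2, C3, C6, C8. In both members C8-N7 and C2-N4 break, and the ring is gone. C8-C6 rises to a double bond, and C3-C2 rises to a double bond. C6-C3 drops to a single bond. N4-N7, a double bond on the left-hand side, is a triple bond on the right-hand side. The changed group is attached to C3 on both sides, and C3 is itself an atom whose bonds change. On the left-hand side C3 is a ring atom, doubly bonded to C6; on the right-hand side it is an inner carbon of the diene, doubly bonded to C2. C3 is next to C2, whose bond to N4 breaks. C8, whose bond to N7 breaks, lies one atom further off, beyond C6.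

Right-hand side less left-hand side, taken between the separate, relaxed molecules of the two sides: that is either member's reaction energy; two reaction energies within 1.0 kcal/mol of each other are too close to call; otherwise the more negative one is named as the lower; the level B3LYP-D3(BJ)/def2-SVP and electronic energy are common to the four reaction energies; in the solvent model no structure is relaxed again: reactants and products stand as optimised in the gas phase.

The acetoxymethyl member has a reaction energy of -30.3 kcal/mol in the gas phase, the isopropyl member one of -27.9 kcal/mol: a difference of 2.4 kcal/mol, and the acetoxymethyl member lies lower.

For the reaction energy in a conductor-like polarizable continuum model of toluene the calculation returns -28.3 kcal/mol for the acetoxymethyl member and -25.7 kcal/mol for the isopropyl member: a difference of 2.6 kcal/mol, and the acetoxymethyl member lies lower.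

The difference, the isopropyl member's reaction energy less the acetoxymethyl member's, is what a formal exchange would cost or give: the isopropyl member's reaction forwards together with the acetoxymethyl member's backwards.

The step from the gas phase to the conductor-like model of toluene changes the reaction energy of the acetoxymethyl member by +2.0 kcal/mol and that of the isopropyl member by +2.2 kcal/mol; the difference was +2.4 kcal/mol and becomes +2.6 kcal/mol: a change of 0.2 kcal/mol.

In this class, where 315 pairs of 253 reactions are counted, the median shift of a reaction energy is 1.7 kcal/mol in size, the median change of a difference 0.2 kcal/mol; eight in ten differences change by 0.4 kcal/mol or less; a lower member can be named in the gas phase in 240 pairs: in the conductor-like model of toluene the same member is lower in 233, the other in none, and the call is too close in 7; this pair was itself counted.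

On a further pair from this class, the difference in the gas phase serves as the estimate in the conductor-like model of toluene, to within 0.4 kcal/mol eight times out of ten; the ranking is kept in 233 of 240 ranked pairs; single reaction energies are shifted at least twice as much, 1.7 kcal/mol against 0.2 kcal/mol in the median; what is measured is the change of medium, not the error of the continuum model.

This pair's own difference changes by 0.2 kcal/mol between the two settings, within the rule's 0.4 kcal/mol; the ranking is the same both times: the acetoxymethyl member lies lower in the gas phase and in the conductor-like model of toluene.

How often such an estimate holds was counted on some computed cases of the class; for further cases it may hold less often.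

B3LYP-D3(BJ)/def2-SVP puts the gas-phase reaction energies too high: on the same geometries ωB97M-V/def2-TZVP gives -36.6 kcal/mol for the acetoxymethyl member and -34.4 kcal/mol for the isopropyl member.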